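`O=c1o[cH:5][cH:3][cH:6][cH:7]1.CO/[CH:4]=[CH:9]\C>>CO[C@@H:4]1[C@H:5]2OC(=O)[C@H:7]([CH:6]=[CH:3]2)[C@@H:9]1C`

`O=c1o[cH:5][cH:3][cH:6][cH:7]1.CC/[CH:4]=[CH:9]\C>>CC[C@@H:4]1[C@H:5]2OC(=O)[C@H:7]([CH:6]=[CH:3]2)[C@@H:9]1C`

The two reactions shown share their class: either one, taken from left to right as drawn, is a Diels-Alder reaction of a 2-pyrone with an alkene.

The methoxy member and the ethyl member share one left-hand partner, the pyrone: a six-membered ring of the ring oxygen, the carbonyl carbon, C5, C3, C6 and C7, with C5 bonded to the ring oxygen and C7 to the carbonyl carbon. Beside it stands an alkene with the double bond C9-C4 and a methyl group on C9. The right-hand side of each reaction is a single bicyclic lactone, in which C5 and C7 are joined by three bridges: the ring oxygen with the carbonyl carbon, C3 with C6, and C4 with C9. The right-hand side has two bonds that the left-hand side lacks, C7-C9 and C5-C4. The double bonds C3-C5, C7-C6 and C9-C4 are gone: each drops to a single bond, and C6-C3 rises to a double bond. The one group that is changed stands on C4. The methoxy member carries a methoxy group there, bound through its oxygen, and the ethyl member an ethyl group, bound through its methylene carbon. On the left-hand side this group sits on an alkene carbon, and on the right-hand side on the carbon bonded to C5 and C9. On both sides it therefore sits directly on an atom whose bonds change.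

The four numbers rest on the structures optimised in the gas phase; both reaction energies are defined alike: the difference between the separate, relaxed molecules of the two sides, with the left-hand side subtracted; lower means further towards the negative; at 1.0 kcal/mol or less apart, two reaction energies are too close to call; the level B3LYP-D3(BJ)/def2-SVP and electronic energy are common to the four reaction energies.

The reaction energies in the gas phase are -22.5 kcal/mol (the methoxy member) and -24.2 kcal/mol (the ethyl member); the two differ by 1.7 kcal/mol, with the ethyl member the lower.

In a conductor-like polarizable continuum model of toluene the reaction energy of the methoxy member is -22.0 kcal/mol and that of the ethyl member -24.0 kcal/mol, so that the ethyl member lies 2.0 kcal/mol lower.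

The ethyl member's reaction energy less the methoxy member's equals the energy of an exchange on paper, in which the ethyl member's reaction runs forwards and the methoxy member's backwards.

As the medium changes, the methoxy member's reaction energy shifts by +0.5 kcal/mol, the ethyl member's by +0.2 kcal/mol; with its sign, the difference is -1.7 kcal/mol before and -2.0 kcal/mol after the change, 0.3 kcal/mol apart.

For 168 counted pairs from 123 reactions of the class, 0.2 kcal/mol is the median size of a difference's change, 0.5 kcal/mol that of a reaction energy's shift; in eight pairs out of ten the change is 0.4 kcal/mol or less; for the 118 pairs that can be ranked in the gas phase, the ranking in the conductor-like model of toluene is the same in 115, reversed in none and too close to call in 3; this pair was itself counted for the class.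

On a further pair from this class, the difference in the gas phase is kept as the estimate in the conductor-like model of toluene, with 0.4 kcal/mol either way covering eight cases out of ten; the ranking is kept in 115 of 118 ranked pairs; one reaction energy alone shifts by 0.5 kcal/mol in the median, at least double the 0.2 kcal/mol of a difference; whether the continuum model is right in itself, these counts do not say.

Held against that rule, this pair's difference changes by 0.3 kcal/mol, within the rule's 0.4 kcal/mol; in the gas phase as in the conductor-like model of toluene, the lower reaction energy belongs to the ethyl member.

How often such an estimate holds was counted on some computed cases of the class; for further cases it may hold less often.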